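`CC[C:7]1=[CH:4][S:6][C:8](C)(C)[CH:2]=[CH:3]1>>CC/[C:7]([CH:4]=[S:6])=[CH:3]/[CH:2]=[C:8](C)C`

`C[C:8]1(C)[CH:2]=[CH:3][C:7](C2OCCO2)=[CH:4][S:6]1>>C[C:8](C)=[CH:2]/[CH:3]=[C:7](/C1OCCO1)[CH:4]=[S:6]`

The two reactions shown share their class: either one, taken from left to right as drawn, is a six-electron ring opening of a 2H-thiopyran, in which the bond from sulfur to the saturated ring carbon breaks, to an open-chain thiocarbonyl compound with a cis middle double bond.

The single change between the two structures is the group on C7: the ethyl member carries an ethyl group there, and the 1,3-dioxolan-2-yl member carries a 1,3-dioxolan-2-yl group, a five-membered ring of two oxygens and three carbons, joined to C7 through the carbon between the oxygens. On the left-hand side of each reaction stands a six-membered ring of sulfur and five carbons. In this ring S6 is bonded to C4 and to C8, C8 is the saturated carbon with two methyl groups, and double bonds join C7 to C4 and C2 to C3. On the right-hand side of each reaction stands an open chain that runs S6, C4, C7, C3, C2, C8, so the two atoms bonded to each other on the left are its two ends. The same bonds change in both reactions. S6-C8 breaks. S6-C4, C8-C2 and C3-C7 each rise to a double bond, and C2-C3 and C7-C4 each drop to a single bond. On both sides the changed group stands on C7, itself an atom whose bonds change, with C3 and C4 as its neighbours.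

The structures of reactants and products were optimised once, at B3LYP-D3(BJ)/def2-SVP, and both levels use them; two reaction energies within 1.0 kcal/mol of each other are too close to call; otherwise the more negative one is named as the lower; what is compared throughout is the electronic reaction energy in the gas phase; for both members the reaction energy is taken between the reactant and the product, each at its lowest located minimum, right-hand side less left-hand side.

The ethyl member's reaction energy at B3LYP-D3(BJ)/def2-SVP amounts to 10.5 kcal/mol, the 1,3-dioxolan-2-yl member's to 12.7 kcal/mol; the ethyl member's reaction energy is the lower of the two, by 2.2 kcal/mol.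

For the reaction energy at B3LYP-D3(BJ)/def2-TZVP the calculation returns 10.3 kcal/mol for the ethyl member and 11.9 kcal/mol for the 1,3-dioxolan-2-yl member; the difference comes to 1.6 kcal/mol, and the lower value belongs to the ethyl member.

The difference, the 1,3-dioxolan-2-yl member's reaction energy less the ethyl member's, is itself a reaction energy: that of a formal exchange, the 1,3-dioxolan-2-yl member's reaction run forwards and the ethyl member's run backwards.

Putting B3LYP-D3(BJ)/def2-TZVP in place of B3LYP-D3(BJ)/def2-SVP shifts the ethyl member's reaction energy by -0.2 kcal/mol and the 1,3-dioxolan-2-yl member's by -0.8 kcal/mol; the difference between the two changes by 0.6 kcal/mol, from +2.2 kcal/mol to +1.6 kcal/mol.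

In this class, where 263 pairs of 242 reactions are counted, a reaction energy shifts by 0.6 kcal/mol in the median, a difference by 0.4 kcal/mol (sizes only); eight in ten differences change by 0.7 kcal/mol at most; a lower member can be named at B3LYP-D3(BJ)/def2-SVP in 222 pairs: at B3LYP-D3(BJ)/def2-TZVP the same member is lower in 216, the other in none, and the call is too close in 6; this pair is one of the pairs counted for the class.

If a further pair from the class is to be judged, the difference at B3LYP-D3(BJ)/def2-SVP is kept as the estimate at B3LYP-D3(BJ)/def2-TZVP, with 0.7 kcal/mol either way covering eight cases out of ten; in 216 of the 222 ranked pairs the lower member stays the same; for a single reaction energy the median shift is 0.6 kcal/mol: above a difference's 0.4 kcal/mol, yet under twice that; the 0.7 kcal/mol reflects how the differences scatter, not how accurate either level is.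

For this pair the rule is off by 0.6 kcal/mol, a miss within the 0.7 kcal/mol that covers eight pairs in ten; at B3LYP-D3(BJ)/def2-SVP as at B3LYP-D3(BJ)/def2-TZVP, the lower reaction energy belongs to the ethyl member.

How often such an estimate holds was counted on some computed cases of the class; for further cases it may hold less often.

The reaction energies are better taken from ωB97M-V/def2-TZVP, which on the same geometries gives +17.5 kcal/mol for the ethyl member and +18.9 kcal/mol for the 1,3-dioxolan-2-yl member.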